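Question: for the cycloaddition `N#C[C:7]([CH:2]=[CH2:9])=[CH2:4].CO/[CH:8]=[CH:5]/C#N>>CO[C@H:8]1[CH2:4][C:7](C#N)=[CH:2][CH2:9][C@@H:5]1C#N`, how does the computed barrier depend on the level at which the energy is evaluated?

Answer. Two bonds have to be made, C9-C5 and C4-C8. No bond is broken outright. In the diene `N#C[C:7]([CH:2]=[CH2:9])=[CH2:4]` the double bonds C9-C2 and C7-C4 each drop to a single bond, while C2-C7 between them rises to a double bond. In the second molecule, `CO/[CH:8]=[CH:5]/C#N`, C5-C8 drops to a single bond. C7 carries a cyano group, C5 carries another, and C8 carries the methoxy group. The product `CO[C@H]1CC(C#N)=CC[C@@H]1C#N` is a cyclohexene in which the methoxy-bearing carbon and the cyano-bearing carbon are neighbours.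

At the saddle point the reacting atoms C9, C2, C7, C4, C8 and C5 form a ring of six atoms, and the approach is endo. The saddle point and the minima on both sides were optimised at B3LYP-D3(BJ)/def2-SVP in the gas phase. Every other level enters only as a single-point energy on those structures.

Three things are open. What does a change to the other small basis set do to the barrier? What does the change to the triple-zeta basis set do? And what does a change to the other functional do, with the basis set kept?

A convention comes before any energy: unless something else is named, an energy here is an electronic energy at B3LYP-D3(BJ)/def2-SVP in the gas phase, and a barrier is counted from the separated molecules.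

The shifts are taken with the basis sets under the geometry's own functional ahead of the other functional. For the other small basis set, going from B3LYP-D3(BJ)/def2-SVP to B3LYP-D3(BJ)/6-31G(d)//B3LYP-D3(BJ)/def2-SVP, in electronic energy in the gas phase, moves the barrier, counted from the separated molecules, by 0.4 kcal/mol, which counts as about the same. For the triple-zeta basis set, going from B3LYP-D3(BJ)/def2-SVP to B3LYP-D3(BJ)/def2-TZVP//B3LYP-D3(BJ)/def2-SVP, in electronic energy in the gas phase, raises the barrier, counted from the separated molecules, by 3.2 kcal/mol. For the other functional, going from B3LYP-D3(BJ)/def2-SVP to ωB97X-D/def2-SVP//B3LYP-D3(BJ)/def2-SVP, in electronic energy in the gas phase, raises the barrier, counted from the separated molecules, by 4.4 kcal/mol.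

Now the barriers themselves, in the same order of levels. The starting value is an 18.7 kcal/mol barrier in electronic energy above the separated molecules at B3LYP-D3(BJ)/def2-SVP in the gas phase. The single point with the other small basis set yields an 18.3 kcal/mol barrier in electronic energy above the separated molecules at B3LYP-D3(BJ)/6-31G(d)//B3LYP-D3(BJ)/def2-SVP in the gas phase. With the triple-zeta basis set the calculation finds a 21.9 kcal/mol barrier in electronic energy above the separated molecules at B3LYP-D3(BJ)/def2-TZVP//B3LYP-D3(BJ)/def2-SVP in the gas phase. The other functional leads to a 23.1 kcal/mol barrier in electronic energy above the separated molecules at ωB97X-D/def2-SVP//B3LYP-D3(BJ)/def2-SVP in the gas phase.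

How much energy is set free once the two new bonds are closed? At the level of the geometries the result is a -40.2 kcal/mol reaction energy in electronic energy between the separate, relaxed molecules of the two sides at B3LYP-D3(BJ)/def2-SVP in the gas phase. The other small basis set has a -40.3 kcal/mol reaction energy in electronic energy between the separate, relaxed molecules of the two sides at B3LYP-D3(BJ)/6-31G(d)//B3LYP-D3(BJ)/def2-SVP in the gas phase. The triple-zeta single points come to a -33.3 kcal/mol reaction energy in electronic energy between the separate, relaxed molecules of the two sides at B3LYP-D3(BJ)/def2-TZVP//B3LYP-D3(BJ)/def2-SVP in the gas phase. The remaining level returns a -47.5 kcal/mol reaction energy in electronic energy between the separate, relaxed molecules of the two sides at ωB97X-D/def2-SVP//B3LYP-D3(BJ)/def2-SVP in the gas phase. Outside that comparison, ωB97M-V/def2-TZVP, which benchmarks usually find more accurate, gives this step a barrier of 25.1 kcal/mol and a reaction energy of -42.4 kcal/mol on the same geometries.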